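Here is the step as drawn: `C/[N:7]=[N+:5](\C)[N-:2]c1c(F)c(F)c(F)c(F)c1F.FC(F)(F)[C:1]#[CH:9]>>C[N:7]1[N:5](C)[N:2](c2c(F)c(F)c(F)c(F)c2F)[C:1](C(F)(F)F)=[CH:9]1`. Start with the groups. On the three-nitrogen chain, N7 carries a methyl group, the central N5 carries a methyl group and the formal plus charge, and N2 carries a pentafluorophenyl ring and the formal minus charge. On the alkyne, C1 carries the trifluoromethyl group and C9 carries a hydrogen.

The step drawn here, read from left to right, is a 1,3-dipolar cycloaddition of an azimine to an alkyne.

Now pair up the ends. N7 bonds to C9, the carbon with the hydrogen, and N2 bonds to C1, the carbon with the trifluoromethyl group. So N7-C9 and N2-C1 are the two new bonds, and a five-membered ring closes through N7, N5, N2, C1 and C9. N7-N5 drops to a single bond, and the triple bond C9-C1 ends up as the double bond of the ring. The drawn product has no formal charges. At the saddle point the reacting atoms form a ring of five atoms.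

What I want to know is this: how high is the pass on the way to that ring, how much energy comes out once it is closed, and how much do those numbers depend on the level used? The saddle point and the minima on both sides were optimised at B3LYP-D3(BJ)/def2-SVP, and each other level here is a single point on those geometries. Energies are given in electronic energy at B3LYP-D3(BJ)/def2-SVP in the gas phase, unless something else is named, and a barrier is counted from the separated molecules. The calculation finds an 8.4 kcal/mol barrier in electronic energy above the separated molecules at B3LYP-D3(BJ)/def2-SVP in the gas phase. For the full step from the two reactants to the ring, it gives a reaction energy of -60.9 kcal/mol in electronic energy between the separate, relaxed molecules of the two sides at B3LYP-D3(BJ)/def2-SVP in the gas phase.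

Take another basis set next: what does B3LYP-D3(BJ)/6-31G(d) give? On those geometries the pass comes out as an 8.0 kcal/mol barrier in electronic energy above the separated molecules at B3LYP-D3(BJ)/6-31G(d)//B3LYP-D3(BJ)/def2-SVP in the gas phase. Its figure for the full step is a reaction energy of -60.0 kcal/mol in electronic energy between the separate, relaxed molecules of the two sides at B3LYP-D3(BJ)/6-31G(d)//B3LYP-D3(BJ)/def2-SVP in the gas phase. Set against B3LYP-D3(BJ)/def2-SVP, B3LYP-D3(BJ)/6-31G(d)//B3LYP-D3(BJ)/def2-SVP moves the barrier, counted from the separated molecules, by 0.3 kcal/mol, which counts as about the same, both in electronic energy in the gas phase.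

Now the remaining level, ωB97X-D/6-311+G(d,p): what does it give for the pass and for the full step? On the same geometries the pass comes out as a 15.5 kcal/mol barrier in electronic energy above the separated molecules at ωB97X-D/6-311+G(d,p)//B3LYP-D3(BJ)/def2-SVP in the gas phase. Its figure for the full step is a reaction energy of -59.0 kcal/mol in electronic energy between the separate, relaxed molecules of the two sides at ωB97X-D/6-311+G(d,p)//B3LYP-D3(BJ)/def2-SVP in the gas phase. Set against B3LYP-D3(BJ)/def2-SVP, ωB97X-D/6-311+G(d,p)//B3LYP-D3(BJ)/def2-SVP raises the barrier, counted from the separated molecules, by 7.2 kcal/mol, both in electronic energy in the gas phase.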